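Start with what the drawing of `[H]/N=[C:9](/C)[CH2:4][C@@H:8](N)[OH:7]` shows. C8 carries an amino group, the hydroxyl oxygen O7 and one hydrogen, and it is bonded to the methylene carbon C4. On the far side of C4 stands C9, which bears a methyl group and a double bond to a nitrogen with its hydrogen. What must be settled next is what the step asks of these atoms. Two molecules come out: `[CH2:4]=[CH:8]N`, carrying the amino group on C8, and `[H]/N=[C:9](/C)[OH:7]`, carrying the hydroxyl group on C9. So C9-O7 forms, C8-O7 breaks, C4-C9 breaks, and C8-C4 rises to a double bond.

At the saddle point, C9, C4, C8 and O7 form a ring of four atoms. That saddle point and the minima on both sides were optimised at B3LYP-D3(BJ)/def2-SVP, and each of the other levels is a single point on those geometries. A careful reader wants three things before trusting any figure. How high is the barrier? How far does that figure differ from level to level? And how far apart in energy do the two ends of the path lie? The level is B3LYP-D3(BJ)/def2-SVP in the gas phase and the energies are given in electronic energy, unless something else is named; a barrier is counted from the minimum at the reactant end of the path.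

The optimisation itself supplies the starting figure, a 61.1 kcal/mol barrier in electronic energy above the minimum at the reactant end of the path at B3LYP-D3(BJ)/def2-SVP in the gas phase. Is that figure tied to its level? The next single point yields a 61.2 kcal/mol barrier in electronic energy above the minimum at the reactant end of the path at B3LYP/def2-SVP//B3LYP-D3(BJ)/def2-SVP in the gas phase. Two further levels remain, and they share a basis set with each other. One of them delivers a 66.3 kcal/mol barrier in electronic energy above the minimum at the reactant end of the path at M06-2X/def2-TZVP//B3LYP-D3(BJ)/def2-SVP in the gas phase. The other comes out with a 64.3 kcal/mol barrier in electronic energy above the minimum at the reactant end of the path at ωB97M-V/def2-TZVP//B3LYP-D3(BJ)/def2-SVP in the gas phase.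

Now the two ends of the path. The optimisation gives a reaction energy of 6.0 kcal/mol in electronic energy between the minima at the two ends of the path at B3LYP-D3(BJ)/def2-SVP in the gas phase. The first single point brings a reaction energy of 3.4 kcal/mol in electronic energy between the minima at the two ends of the path at B3LYP/def2-SVP//B3LYP-D3(BJ)/def2-SVP in the gas phase. Next stands a reaction energy of 8.5 kcal/mol in electronic energy between the minima at the two ends of the path at M06-2X/def2-TZVP//B3LYP-D3(BJ)/def2-SVP in the gas phase. The last of them closes with a reaction energy of 8.8 kcal/mol in electronic energy between the minima at the two ends of the path at ωB97M-V/def2-TZVP//B3LYP-D3(BJ)/def2-SVP in the gas phase.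

What is left to ask is the size and the direction of each difference in the barrier, counted from the level of the geometry. Set against B3LYP-D3(BJ)/def2-SVP, B3LYP/def2-SVP//B3LYP-D3(BJ)/def2-SVP moves the barrier, counted from the minimum at the reactant end of the path, by 0.1 kcal/mol, which counts as about the same, both in electronic energy in the gas phase. Turning to the next level, set against B3LYP-D3(BJ)/def2-SVP, M06-2X/def2-TZVP//B3LYP-D3(BJ)/def2-SVP raises the barrier, counted from the minimum at the reactant end of the path, by 5.3 kcal/mol, both in electronic energy in the gas phase. Finally, set against B3LYP-D3(BJ)/def2-SVP, ωB97M-V/def2-TZVP//B3LYP-D3(BJ)/def2-SVP raises the barrier, counted from the minimum at the reactant end of the path, by 3.3 kcal/mol, both in electronic energy in the gas phase.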